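Bonds to make and break, read from `COC(=O)[C:6](/[CH:5]=[N:7]/COC(C)=O)=[N+:4]=[N-:9]>>COC(=O)[c:6]1[cH:5][n:7](COC(C)=O)[n:9][n:4]1`: the one to make is N7-N9, and the list of bonds to break is empty. The step drawn here, read from left to right, is a ring closure of an alpha-diazoimine to a 1,2,3-triazole. The reactant `COC(=O)[C:6](/[CH:5]=[N:7]/COC(C)=O)=[N+:4]=[N-:9]` has an open chain of five reacting atoms, N9, N4, C6, C5 and N7, and the new bond joins its two ends. C6 is the diazo carbon: the diazo group on it has the formal positive charge on the inner nitrogen N4 and the formal negative charge on the terminal nitrogen N9. C6 also carries the methyl ester group and is joined by a single bond to C5, a carbon with one hydrogen. C5 is the imine carbon, double-bonded to N7, and N7 carries the acetoxymethyl group, a methylene joined to the oxygen of an acetate. N7-C5 and C6-N4 drop to single bonds, and C5-C6 rises to a double bond. The product `COC(=O)[c:6]1[cH:5][n:7](COC(C)=O)[n:9][n:4]1` is a neutral five-membered ring in which N7 bears the acetoxymethyl group, with both formal charges gone. Geometries from B3LYP-D3(BJ)/def2-SVP; on them electronic energies in the gas phase, barriers from the reactant at its lowest located minimum. The barrier of this step: 9.3 kcal/mol at B3LYP-D3(BJ)/def2-SVP; 11.3 kcal/mol at ωB97M-V/def2-TZVP; the move, +2.0 kcal/mol. For that change the class's median is +2.0 kcal/mol over 92 steps computed alike; eight of ten lie between +0.6 kcal/mol and +2.6 kcal/mol; this step lies inside that span. Take what B3LYP-D3(BJ)/def2-SVP gives for the barrier of a next step computed alike, add the class's median, and the result estimates the ωB97M-V/def2-TZVP barrier within an allowance of 1.4 kcal/mol: for eight of ten or more of the counted steps the allowance was enough. Left as they are, this step's two barriers are 2.0 kcal/mol apart; the sum with the median is 11.3 kcal/mol, 0.0 kcal/mol the distance left: within the allowance. This step belongs to the 92 steps counted.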